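The forecaster's first thought on seeing `C=C(C)CNC(C)=O` next to `CC(=O)CC1(C)CN1` was that an acetyl group would have to leave the nitrogen for the end of the alkene. Look at the labelled reaction yourself: `C[C:4](=O)[NH:6]C[C:9](C)=[CH2:8]>>C[C:4](=O)[CH2:8][C:9]1(C)C[NH:6]1`. What has to happen? N6-C4 breaks, C4-C8 forms, N6-C9 forms and with it a three-membered ring appears in the product. C9-C8, drawn double on the left, drops to a single bond.

How did the reasoning go from there? The forecaster argued that the amide bond draws extra stability from the nitrogen lone pair sharing into the carbonyl group, and that the ketone of the product would win none of it back. The forecaster judged that the small ring would be costly to close, and that the methyl group on C9 would give only some help. It reasoned that the acyl carbon and the nitrogen would have to reach the two alkene carbons in a cramped, nearly cyclic arrangement. With nothing around to assist, the forecaster expected a very high climb. The forecaster thought that the product would lie above the reactant, so the saddle point should look like the product. For the geometry, the forecaster pictured the amide bond as stretched a long way yet still connected. The ring-closing bond should in its view be already quite advanced, and it should be somewhat shorter than the breaking one.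

Now to the calculation, and you start with geometry. The reacting atoms form a ring of four atoms at the saddle point. In the optimised amide you find N6-C4 measuring 1.37 Å at the reactant end of the path, and at the top of the path N6-C4 measuring 1.60 Å at the transition state. On that distance, the forecast of 2.05 Å for N6-C4 was 0.45 Å too long. What about the ring closure? The saddle point shows N6-C9 measuring 1.81 Å, on the way to N6-C9 measuring 1.47 Å at the product end of the path. The blind forecast of 1.95 Å for N6-C9 at the transition state was 0.14 Å too long, which counts as a hit. But the guess that the ring-closing bond would be shorter than the breaking one does not hold: N6-C9 is the longer of the two. The third bond appears as C4-C8 measuring 1.84 Å.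

How far along is each bond? A word on terms: by bond order is meant the Wiberg bond order in the IAO basis, by charge the IAO charge, at B3LYP-D3(BJ)/def2-SVP. Then C4-C8 has made 60% of its change in bond order at the transition state, N6-C9 has made 50% of its change in bond order and N6-C4 has made 38% of its change in bond order. Over the set, the three forming and breaking bonds have made 49% of their change in bond order on average. As to where the saddle point sits on the path, the blind forecast that the transition state would be late does not hold: this is a central transition state.

And how high is it? Before any energy, note the convention: the level is M06-2X/def2-TZVP//B3LYP-D3(BJ)/def2-SVP in the gas phase and the energies are given in electronic energy, unless something else is named; a barrier is counted from the minimum at the reactant end of the path. The two ends of the path are separated by a reaction energy of 18.8 kcal/mol in electronic energy between the minima at the two ends of the path at M06-2X/def2-TZVP//B3LYP-D3(BJ)/def2-SVP in the gas phase. For the climb itself the computation yields a barrier of 72.1 kcal/mol in electronic energy above the minimum at the reactant end of the path at M06-2X/def2-TZVP//B3LYP-D3(BJ)/def2-SVP in the gas phase. Against this number, the blind forecast of 68.0 kcal/mol for the barrier in electronic energy above the minimum at the reactant end of the path at M06-2X/def2-TZVP//B3LYP-D3(BJ)/def2-SVP in the gas phase was 4.1 kcal/mol too low.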